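The case begins with what the two drawings show. In the azide `C=C[N:5]=[N+:3]=[N-:1]`, the substituted nitrogen N5 carries a vinyl group, N3 stands in the middle of the chain and N1 is the terminal nitrogen. In the alkene `CCOC(=O)[CH:7]=[C:4](C)C`, the double bond C4-C7 joins two unlike carbons: C7 carries the ethoxycarbonyl group and one hydrogen, while C4 carries two methyl groups. Either end of the azide can meet either end of the alkene, and this produces a fork. In one orientation, drawn as `C=C[N:5]=[N+:3]=[N-:1].CCOC(=O)[CH:7]=[C:4](C)C>>C=C[N:5]1[N:3]=[N:1][C@@H:7](C(=O)OCC)[C:4]1(C)C`, N5 bonds to C4 and N1 bonds to C7. This is the ethoxycarbonyl-bearing carbon at terminal nitrogen path. In the other, drawn as `C=C[N:5]=[N+:3]=[N-:1].CCOC(=O)[CH:7]=[C:4](C)C>>C=C[N:5]1[N:3]=[N:1][C:4](C)(C)[C@H:7]1C(=O)OCC`, N5 bonds to C7 and N1 bonds to C4. This is the ethoxycarbonyl-bearing carbon at substituted nitrogen path. Two bonds form on each path. Each product is a five-membered ring, and in each ring C4-C7 and N3-N5 drop to single bonds. The two products hold the same atoms and differ in which nitrogen is attached to which carbon.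

The forecaster reasoned that the azide would act as the electron-rich partner against an electron-poor alkene. The forecaster mistook the terminal nitrogen N1 for the nucleophilic end, which in an azide is the substituted nitrogen, and expected that the alkene would accept at C4, the carbon remote from the ester group. On that mistaken view of the azide, the matching should join N1 to C4 and N5 to C7. The forecaster thought that the two methyl groups on C4 and the vinyl group on N5 would make a poor pair for a new bond. It reasoned that joining those two centres would raise the barrier. The forecaster judged that the electronic and the spatial arguments would reinforce each other. The forecaster expected that the ethoxycarbonyl-bearing carbon at substituted nitrogen path would have the lower barrier, by a clear margin.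

Energies are given in electronic energy at ωB97M-V/def2-TZVP//B3LYP-D3(BJ)/def2-SVP in the gas phase and a barrier is counted from the separated molecules, unless something else is named. For the two barriers, the blind forecast that the ethoxycarbonyl-bearing carbon at substituted nitrogen path would have the lower barrier does not hold: the barrier in electronic energy above the separated molecules at ωB97M-V/def2-TZVP//B3LYP-D3(BJ)/def2-SVP in the gas phase on the ethoxycarbonyl-bearing carbon at terminal nitrogen path, 19.3 kcal/mol, is lower than that on the ethoxycarbonyl-bearing carbon at substituted nitrogen path, 21.7 kcal/mol. The blind forecast of 3.5 kcal/mol for the gap by which the ethoxycarbonyl-bearing carbon at substituted nitrogen path would lie below the other, both barriers taken in electronic energy above the separated molecules at ωB97M-V/def2-TZVP//B3LYP-D3(BJ)/def2-SVP in the gas phase, came out 5.9 kcal/mol too large.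

In the calculation, the barrier in electronic energy above the separated molecules at ωB97M-V/def2-TZVP//B3LYP-D3(BJ)/def2-SVP in the gas phase of the ethoxycarbonyl-bearing carbon at substituted nitrogen path lies 2.4 kcal/mol above that of the ethoxycarbonyl-bearing carbon at terminal nitrogen path. The ethoxycarbonyl-bearing carbon at terminal nitrogen path is favoured over the ethoxycarbonyl-bearing carbon at substituted nitrogen path, of the paths computed.

What separates the two transition states? Bond orders are Wiberg bond orders in the IAO basis and charges are IAO charges, at B3LYP-D3(BJ)/def2-SVP. The transition state is early in both paths. In each of them the reacting atoms form a ring of five atoms, and each is s-cis at the carbonyl group on C7. The two paths are about the same in the mean share of their change in bond order that the two forming bonds have made and the charge on N5, all at the transition state.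

The next question is how evenly the two new bonds share the change. At the transition state of the ethoxycarbonyl-bearing carbon at terminal nitrogen path, N5-C4 and N1-C7 are about equally far along, and the synchronicity at the transition state of the ethoxycarbonyl-bearing carbon at terminal nitrogen path, 0.99, is larger than that at the transition state of the ethoxycarbonyl-bearing carbon at substituted nitrogen path, 0.87.

The charges on the reacting atoms offer a further contrast. At the two alkene carbons, the calculation shows 0.12 e on C4 at the transition state of the ethoxycarbonyl-bearing carbon at terminal nitrogen path and -0.22 e on C7. The same two carbons on the rival path show 0.07 e on C4 at the transition state of the ethoxycarbonyl-bearing carbon at substituted nitrogen path and -0.16 e on C7. At the terminal nitrogen, the charge on N1 at the transition state of the ethoxycarbonyl-bearing carbon at substituted nitrogen path, -0.16 e, is more negative than that at the transition state of the ethoxycarbonyl-bearing carbon at terminal nitrogen path, -0.13 e.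

For the two ring products, the reaction energy in electronic energy between the separate, relaxed molecules of the two sides at ωB97M-V/def2-TZVP//B3LYP-D3(BJ)/def2-SVP in the gas phase on the ethoxycarbonyl-bearing carbon at substituted nitrogen path, -31.9 kcal/mol, is lower than that on the ethoxycarbonyl-bearing carbon at terminal nitrogen path, -26.3 kcal/mol.

Finally, with the energies taken at the level of the geometries, the barrier in electronic energy above the separated molecules at B3LYP-D3(BJ)/def2-SVP in the gas phase on the ethoxycarbonyl-bearing carbon at terminal nitrogen path, 13.2 kcal/mol, is lower than that on the ethoxycarbonyl-bearing carbon at substituted nitrogen path, 15.2 kcal/mol.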